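In `CC[C:4]#[N+:1][N-:5]C.CO[C:3]#[CH:7]>>CC[c:4]1[n:1][n:5](C)[c:3](OC)[cH:7]1` two bonds have to be made, C4-C7 and N5-C3, and every bond drawn in the two reactants stays in the product. As drawn, from left to right, this step is a 1,3-dipolar cycloaddition of a nitrile imine to an alkyne.

The nitrile imine `CC[C:4]#[N+:1][N-:5]C` contributes a chain of three reacting atoms: C4, N1 and N5. C4 is joined to N1 by a triple bond, and N1 is joined to N5 by a single bond. As drawn, N1 carries the positive formal charge and N5 the negative one. An ethyl group sits on C4, attached through its methylene carbon, and a methyl group sits on N5. N1 bears no substituent. The alkyne `[CH:7]#[C:3]OC` contributes two reacting atoms, C3 and C7, joined by a triple bond. C3 carries a methoxy group, attached through its oxygen, and C7 carries one hydrogen.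

The labels fix which end meets which. C4, with the ethyl group, pairs with C7, with its hydrogen; N5, with the methyl group, pairs with C3, with the methoxy group. Neither reactant contains a ring, and the product `CC[c:4]1[cH:7][c:3](OC)[n:5](C)[n:1]1` is a pyrazole with a ring of five atoms. Read around that ring, the atoms stand in the sequence C4, N1, N5, C3, C7, and C7 is bonded back to C4. Three of the ring atoms, C4, N1 and N5, come from the nitrile imine, and two, C3 and C7, come from the alkyne. C4-N1 and C7-C3 are triple bonds in the reactants and ring bonds in the product, and N1-N5 is a ring bond there as well. Every substituent stays on its atom: the ethyl group on C4, the methyl group on N5, the methoxy group on C3 and the hydrogen on C7. N1 remains the ring nitrogen with no substituent, next to C4 on one side and N5 on the other. The formal charges of the nitrile imine are absent from the product as drawn.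

How far a bond has come means the share that it has made of its change in Wiberg bond order between the path's two ends; energies are electronic, at B3LYP-D3(BJ)/def2-SVP, in the gas phase, counted from the complex of the two partners. 9.9 kcal/mol is the barrier, -113.2 kcal/mol the reaction energy. At the saddle point C4-C7 measures 2.37 Å (bond order 0.21) and N5-C3 measures 2.48 Å (bond order 0.16). There the two forming bonds have come 14% of their way on the mean; in its class, 149 steps computed alike, the median is 15% and eight of ten lie between 13% and 17%: this step lies at the lower edge of that span. Cut in two at their median reaction energy, -107.9 kcal/mol, these steps part so: the more downhill half has its saddle points at a median of 14%, the other half at 16%: in this class the two halves do not part clearly; this step is of the more downhill half. Its class beside two others computed alike, in the order of their median reaction energies; each gives that median and the median of how far the bonds have come at the saddle points: this step's class, 149 steps: -107.9 kcal/mol, 15%; a 1,3-dipolar cycloaddition of a diazo compound to an alkene, 657 steps: -23.3 kcal/mol, 34%; a Nazarov cyclisation, 34 steps: -2.8 kcal/mol, 45%. At the more reliable ωB97M-V/def2-TZVP the median reaction energy for the 1,3-dipolar cycloaddition of a diazo compound to an alkene would be about -31 kcal/mol in place of -23.3 kcal/mol.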